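The bonds to be made and broken run between the labelled atoms of `C=[CH:1][O:2][C:9](=O)[NH:3]C>>C=[CH:1][NH:3]C.O=[C:9]=[O:2]`. A class here gathers steps in which the same bonds change; in this step a carbon-nitrogen bond forms, a carbon-nitrogen bond breaks, a carbon-oxygen bond breaks and a carbon-oxygen single bond becomes a double bond; its fellow members are steps that start from one molecule, from two public data sets, recomputed here. In the steps of one class the same bonds change and the same ones share an atom; the members have at most 10 non-hydrogen atoms. The reactant `C=[CH:1][O:2][C:9](=O)[NH:3]C` is a carbamate with a vinyl group on its single-bonded oxygen. The carbonyl carbon C9 bears three heteroatoms: a doubly bonded oxygen, O2 and N3. O2 joins C9 to C1, the inner carbon of the vinyl group, which carries one hydrogen and a double bond to a terminal methylene carbon. N3 carries one hydrogen and a methyl group. The drawn reaction takes this single molecule to two: N3-C1 forms, C1-O2 breaks, C9-N3 breaks, and C9-O2 rises to a double bond. At the saddle point N3, C1, O2 and C9 make up a ring of four atoms. The nitrogen product `C=[CH:1][NH:3]C` is a secondary amine whose new bond places N3 directly on the vinyl group. The other product, `O=[C:9]=[O:2]`, is carbon dioxide, in which C9 bears two doubly bonded oxygens, one of them O2. Both barriers are electronic energies in the gas phase, counted from the minimum at the reactant end of the path, on geometries from B3LYP-D3(BJ)/def2-SVP. 55.9 kcal/mol at B3LYP-D3(BJ)/def2-SVP, 54.8 kcal/mol at ωB97M-V/def2-TZVP: this step's barrier moves by -1.1 kcal/mol between the two. Eight of ten of the 128 steps of its class computed alike show a move between -1.4 kcal/mol and +4.9 kcal/mol, with a median of +1.0 kcal/mol: this step lies inside that span. The class moves by +1.0 kcal/mol in the median, by less than its allowance; on a single step the median may help or not; the barrier at ωB97M-V/def2-TZVP of a next step computed alike is estimated by its barrier at B3LYP-D3(BJ)/def2-SVP with the class's median added, give or take 3.9 kcal/mol: in the class itself that held for eight of ten or more of the steps. Taken as it is, this step's barrier at B3LYP-D3(BJ)/def2-SVP misses the one at ωB97M-V/def2-TZVP by 1.1 kcal/mol; adding the median gives 56.9 kcal/mol and leaves 2.1 kcal/mol: within the allowance; here the barrier at B3LYP-D3(BJ)/def2-SVP taken as it is lies nearer than the sum. This step is one of the 128 steps counted.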